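`COc1cccc[c:9]1[C:6](=O)[N:7]=[N+:3]=[N-:8]>>COc1cccc[c:9]1[N:7]=[C:6]=O.[N:3]#[N:8]`

`N#Cc1cc[c:9]([C:6](=O)[N:7]=[N+:3]=[N-:8])cc1>>N#Cc1cc[c:9]([N:7]=[C:6]=O)cc1.[N:3]#[N:8]`

Read from left to right, both reactions drawn here are of one class: each is a Curtius rearrangement.

Same core in both: an aromatic ring carries a carbonyl carbon, C6, and C6 carries an azide chain, with N7 bound to C6, then N3 in the middle and N8 at the end. Both starting molecules are acyl azides, and the carbonyl oxygen stays on C6 throughout. The bond changes are identical for the two. C9, the ring carbon attached to C6, forms a new bond to N7; C9-C6 breaks, and N7-N3 breaks. C6-N7 rises to a double bond, and N3-N8 rises to a triple bond.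

The one thing changed is the aryl group on C6, and C9 belongs to that group. In the 2-methoxyphenyl member, a methoxy group stands on the ring carbon directly next to C9, an atom that forms one bond and breaks another. In the 4-cyanophenyl member, a cyano group stands on the ring carbon opposite C9, three ring bonds away and further off from the reacting atoms. Each member gives two products: an aryl isocyanate, with its ring now on N7, and molecular nitrogen, made of N3 and N8.

The barriers are told in electronic energy, in the gas phase; which barrier is the lower is said only for gaps over 1.0 kcal/mol; the geometries come from B3LYP-D3(BJ)/def2-SVP for both levels; a barrier means, for both members, the height above the reactant at its lowest located minimum.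

The 2-methoxyphenyl member's barrier stands at 36.2 kcal/mol and the 4-cyanophenyl member's at 41.0 kcal/mol at B3LYP-D3(BJ)/def2-SVP; between the two lies a gap of 4.8 kcal/mol, the 2-methoxyphenyl member being the lower.

At B3LYP-D3(BJ)/def2-TZVP the barrier is 29.8 kcal/mol for the 2-methoxyphenyl member and 34.2 kcal/mol for the 4-cyanophenyl member: the 2-methoxyphenyl member has the lower one, by 4.4 kcal/mol.

The barriers move by -6.4 kcal/mol for the 2-methoxyphenyl member and by -6.8 kcal/mol for the 4-cyanophenyl member between B3LYP-D3(BJ)/def2-SVP and B3LYP-D3(BJ)/def2-TZVP; the gap, the 4-cyanophenyl member's barrier less the 2-methoxyphenyl member's, goes from +4.8 kcal/mol to +4.4 kcal/mol: a move of 0.4 kcal/mol.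

Over 297 counted pairs, made of 203 reactions of this class, a gap moves by 0.2 kcal/mol in the median where a barrier moves by 5.7 kcal/mol (sizes alone), and by 0.6 kcal/mol or less in eight pairs of ten; among the 146 pairs with a called gap at B3LYP-D3(BJ)/def2-SVP the order is the same at B3LYP-D3(BJ)/def2-TZVP for 129, the other way round for none and too close to call for 17; this pair is one of those counted.

With a further pair of the class in view, the gap at B3LYP-D3(BJ)/def2-TZVP is estimated as the gap at B3LYP-D3(BJ)/def2-SVP, plus or minus 0.6 kcal/mol in eight cases of ten; a barrier by itself moves by 5.7 kcal/mol in the median, at least twice as far as a gap (0.2 kcal/mol); what is counted is how the change of level carries through a pair, not the error of either level.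

The gap of this pair moves by 0.4 kcal/mol, which lies within the 0.6 kcal/mol of eight in ten; and the order stands: the lower barrier is the 2-methoxyphenyl member's at B3LYP-D3(BJ)/def2-SVP and at B3LYP-D3(BJ)/def2-TZVP.

How often such an estimate holds was counted on some computed cases of the class; for further cases it may hold less often.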